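`N#CC[C:3](CC#N)=[O+:2][O-:5].[OH2:9]`

Which of C3-O9, O5-H9 and O9-H9 have to be made and which broken in `N#CC[C:3](CC#N)=[O+:2][O-:5].[OH2:9]>>N#CC[C:3](CC#N)([O:2][OH:5])[OH:9]`?

As drawn, from left to right, this step is an addition of the O-H bond of a single water or alcohol molecule across a carbonyl oxide, computed in the gas phase.

C3-O9 and O5-H9 are new on the product side. O9-H9 is gone, and H9 passes from O9 to O5. C3-O2, drawn double on the left, drops to a single bond.

What are the two molecules on the left? One is the carbonyl oxide. Its C3 carries two cyanomethyl groups and a double bond to O2; O2 has a positive formal charge and is bonded to O5, which has a negative formal charge. The other is water, with O9 bonded to H9 and to a second hydrogen.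

What stands on the right? There is one molecule, and it has no formal charges. Its C3 has four single bonds: to O2, to O9 and to the methylene carbon of each cyanomethyl group. O9 and its remaining hydrogen make up a hydroxy group, and O2, O5 and H9 make up a hydroperoxy group.

What sits at C3 beyond the oxygens? Each of the two cyanomethyl groups is a methylene bonded to C3 and ending in a cyano group.

Both levels are run on one set of geometries, from B3LYP-D3(BJ)/def2-SVP; the comparison is of electronic energies in the gas phase; by reaction energy is meant the difference between the separate, relaxed molecules of the two sides.

The reaction energy of this step is -49.5 kcal/mol at B3LYP/def2-SVP, -52.4 kcal/mol at B3LYP-D3(BJ)/def2-SVP: a shift of -2.9 kcal/mol.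

Within the class, over 95 counted steps, the shift has its median at -4.5 kcal/mol; -6.9 kcal/mol to -2.8 kcal/mol holds eight of ten; among those counted, this step lies inside that span.

As to a further step of the class, take 4.5 kcal/mol off its reaction energy at B3LYP/def2-SVP to estimate the one at B3LYP-D3(BJ)/def2-SVP, allowing 2.4 kcal/mol, as far as that span reaches from the median; it is the shift's spread that the margin measures: how near either level comes to the true value is another matter.

Worked on this step, -49.5 kcal/mol less 4.5 kcal/mol makes -54.0 kcal/mol, where B3LYP-D3(BJ)/def2-SVP gives -52.4 kcal/mol; the two values lie 1.6 kcal/mol apart, inside the margin.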